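Which bonds have to form in `COC(=O)[N:5]=[N+:7]=[N-:4].C[C:6]#[C:9]C(F)F>>COC(=O)[n:5]1[n:7][n:4][c:9](C(F)F)[c:6]1C`, and how high is the climb?

Good question; start with what sits on the reacting atoms. N5 carries the methoxycarbonyl group and is joined to N7, the middle of a chain of three nitrogens. N4 ends that chain with no substituent and bears the formal negative charge. C6 carries a methyl group, C9 carries a difluoromethyl group, and the two carbons share a triple bond. Partner A is `COC(=O)[N:5]=[N+:7]=[N-:4]`, which bears N4, N5 and N7, and partner B is `C[C:6]#[C:9]C(F)F`, which bears C6 and C9. In the product N5 is joined to C6 and N4 is joined to C9, so two bonds form, N5-C6 and N4-C9. The product is a ring of five atoms. As drawn, from left to right, this step is a 1,3-dipolar cycloaddition of an azide to an alkyne.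

What should one expect from the drawing alone? One forecaster reasoned that the carbonyl on N5 would pull electron density from that nitrogen, and so mistook N4 for the nucleophilic end, which in an azide is the substituted nitrogen, here N5. It reasoned that the difluoromethyl group would make C9 the electrophilic carbon and that the methyl group would make C6 the more nucleophilic one, which is probably mistaken, as these groups usually polarise a triple bond the other way round. From those premises it expected the strongest orbital interaction to be N4 reaching for C9. It expected N4-C9 to be further along than N5-C6 at the transition state, because contact between the carbonyl group and the methyl group should hold N5-C6 back. The forecaster guessed a separate length for each forming bond, with N4-C9 the shorter. It judged that the carbonyl on partner A should lower the barrier, and it expected partner B to add only modest help. It guessed one definite figure for the barrier, counted from the complex of the two partners.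

Now go to the transition state and ask how long the two new bonds are. The optimised structure has a single imaginary frequency of 328i cm-1, and it shows N5-C6 at 2.26 Å and N4-C9 at 2.14 Å at the transition state. The forecast of 2.32 Å for N5-C6 is 0.06 Å longer than the calculated value and counts as a hit. The forecast of 2.18 Å for N4-C9 is 0.04 Å longer than the calculated value and counts as a hit.

Next, how far has each bond come? Bond orders are Wiberg bond orders in the IAO basis and charges are IAO charges, at B3LYP-D3(BJ)/def2-SVP. The two new bonds stand as N5-C6 with a bond order of 0.23 at the transition state and N4-C9 with a bond order of 0.30. N5-C6 has covered 19% of the way to its product bond order, and N4-C9 has covered 23% of the way to its product bond order. On the progress of the two closures, the blind forecast that N4-C9 would be further along than N5-C6 at the transition state does not hold: N4-C9 and N5-C6 are about equally far along at the transition state. The bonds of the nitrogen chain and the triple bond are in play as well, with N5-N7 with a bond order of 1.38 at the transition state, N7-N4 with a bond order of 2.17 and C6-C9 with a bond order of 2.46.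

Where does this point lie between the two ends? This is an early transition state, and on average the two forming bonds stand at 21% of their change in bond order at the transition state. The path has a single stage. Which way has charge moved by then? Partner B has given up 0.08 e of charge at the transition state, and partner A has taken up 0.08 e of charge at the transition state.

Last, the energies. The level is ωB97M-V/def2-TZVP//B3LYP-D3(BJ)/def2-SVP in the gas phase, the energies are given in electronic energy and a barrier is counted from the complex of the two partners, unless something else is named. Over the saddle point the calculation gives a barrier that comes to 25.1 kcal/mol above the complex of the two partners, in electronic energy at ωB97M-V/def2-TZVP//B3LYP-D3(BJ)/def2-SVP in the gas phase. The blind forecast of 23.0 kcal/mol for the barrier in electronic energy above the complex of the two partners at ωB97M-V/def2-TZVP//B3LYP-D3(BJ)/def2-SVP in the gas phase lies 2.1 kcal/mol under the calculated value. Where does the step end? The path closes with a reaction energy of -63.9 kcal/mol between the minima at the two ends of the path, in electronic energy at ωB97M-V/def2-TZVP//B3LYP-D3(BJ)/def2-SVP in the gas phase.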